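Let me read this step from its drawing: `CO[C@@H:2]1[C:1](=O)[CH:4]=[C:7]1c1ccc(C(C)=O)cc1>>CO/[CH:2]=[C:7](\c1ccc(C(C)=O)cc1)[CH:4]=[C:1]=O`. One bond has to break, C1-C2, and no pair of atoms that stood apart gets a new bond. I check the ring in the reactant. It has four atoms: C1, C2, C7 and C4. C1 carries the carbonyl oxygen, C2 carries the methoxy group, and C7 carries the aryl ring with its acetyl group. Now I set the two sides against each other. C1-C4 rises to a double bond, C7-C2 rises to a double bond, and C4-C7 drops to a single bond. The product is an open chain of the same four carbons, in the sequence C2, C7, C4, C1, with the oxygen at the C1 end. The step drawn here, read from left to right, is an electrocyclic ring opening of a cyclobutenone to a vinylketene.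

That settles the bonds. Two questions stay open. How high is the saddle point above the reactant? How far does that number differ from one level to the next? The saddle point and the minima on both sides were optimised at B3LYP-D3(BJ)/def2-SVP, and I keep those structures throughout. Every other level here is a single point on them.

What follows is electronic energy at B3LYP-D3(BJ)/def2-SVP in the gas phase wherever nothing else is named, with each barrier counted from the reactant at its lowest located minimum. I start at the geometry's own level. The calculation finds a barrier of 21.8 kcal/mol in electronic energy above the reactant at its lowest located minimum at B3LYP-D3(BJ)/def2-SVP in the gas phase. For the two sides I note a reaction energy in electronic energy between the separate, relaxed molecules of the two sides at B3LYP-D3(BJ)/def2-SVP in the gas phase that comes to -1.4 kcal/mol. That pair is my reference.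

Next I change the basis set alone. On the same structures I get a barrier of 22.4 kcal/mol in electronic energy above the reactant at its lowest located minimum at B3LYP-D3(BJ)/6-31G(d)//B3LYP-D3(BJ)/def2-SVP in the gas phase. The two sides give a reaction energy in electronic energy between the separate, relaxed molecules of the two sides at B3LYP-D3(BJ)/6-31G(d)//B3LYP-D3(BJ)/def2-SVP in the gas phase that comes to 0.5 kcal/mol. Set against B3LYP-D3(BJ)/def2-SVP, B3LYP-D3(BJ)/6-31G(d)//B3LYP-D3(BJ)/def2-SVP moves the barrier, counted from the reactant at its lowest located minimum, by 0.6 kcal/mol, which counts as about the same, both in electronic energy in the gas phase.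

Now I hold the basis set and change the functional. What comes out? On those geometries I find a barrier of 26.8 kcal/mol in electronic energy above the reactant at its lowest located minimum at ωB97X-D/def2-SVP//B3LYP-D3(BJ)/def2-SVP in the gas phase. For the two sides I write down a reaction energy in electronic energy between the separate, relaxed molecules of the two sides at ωB97X-D/def2-SVP//B3LYP-D3(BJ)/def2-SVP in the gas phase that comes to 2.4 kcal/mol. Set against B3LYP-D3(BJ)/def2-SVP, ωB97X-D/def2-SVP//B3LYP-D3(BJ)/def2-SVP raises the barrier, counted from the reactant at its lowest located minimum, by 5.0 kcal/mol, both in electronic energy in the gas phase.

One level remains, and it differs from the geometry's own in functional and in basis set. What does it give for this saddle point? I read a barrier of 25.6 kcal/mol in electronic energy above the reactant at its lowest located minimum at ωB97M-V/def2-TZVP//B3LYP-D3(BJ)/def2-SVP in the gas phase. For the reaction I have a reaction energy in electronic energy between the separate, relaxed molecules of the two sides at ωB97M-V/def2-TZVP//B3LYP-D3(BJ)/def2-SVP in the gas phase that comes to 0.9 kcal/mol. Set against B3LYP-D3(BJ)/def2-SVP, ωB97M-V/def2-TZVP//B3LYP-D3(BJ)/def2-SVP raises the barrier, counted from the reactant at its lowest located minimum, by 3.8 kcal/mol, both in electronic energy in the gas phase.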